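`CC(C)[C:3]#[CH:7].Cl[B:9](Cl)[Cl:5]>>CC(C)/[C:3](=[CH:7]/[Cl:5])[B:9](Cl)Cl`

`FC(F)(F)[C:3]#[CH:7].Cl[B:9](Cl)[Cl:5]>>FC(F)(F)/[C:3](=[CH:7]/[Cl:5])[B:9](Cl)Cl`

Read from left to right, both reactions drawn here are of one class: each is a haloboration of an alkyne, boron and the halogen adding to one side over four centres.

The single change between the two reactions is the group on C3: the isopropyl member carries an isopropyl group there, a carbon with two methyl groups and one hydrogen, and the trifluoromethyl member carries a trifluoromethyl group, a carbon with three fluorine atoms. Each alkyne is terminal: C3 and C7 are joined by a triple bond, and C7 bears one hydrogen. The partner in both members is boron trichloride, in which the boron atom B9 holds three chlorine atoms, Cl5 among them. In both reactions the C3-B9 bond forms, the C7-Cl5 bond forms and the B9-Cl5 bond breaks. C3-C7, a triple bond in the alkyne, is a double bond in the product. The changed group is attached directly to C3, an atom that gains a bond to boron. Each product is an alkene bearing a dichloroboryl group: C3 holds the changed group and B9, which keeps two chlorine atoms, and C7 holds Cl5 and the hydrogen. As drawn, B9 and Cl5 stand cis to each other across the double bond, so the changed group stands trans to Cl5.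

No structure is optimised anew in the solvent model: the geometries are the gas-phase ones; either member's barrier starts from the separated molecules; no lower barrier is named where the two lie within 1.0 kcal/mol; the kind of energy and the level stay the same throughout: electronic energy, at B3LYP-D3(BJ)/def2-SVP. In the gas phase, the isopropyl member has a barrier of 12.8 kcal/mol and the trifluoromethyl member one of 18.0 kcal/mol: the isopropyl member has the lower barrier, by 5.2 kcal/mol. In a conductor-like polarizable continuum model of toluene the barrier is 11.1 kcal/mol for the isopropyl member and 16.2 kcal/mol for the trifluoromethyl member; the gap is 5.1 kcal/mol, and the lower barrier is the isopropyl member's. The barriers move by -1.7 kcal/mol for the isopropyl member and by -1.8 kcal/mol for the trifluoromethyl member between the gas phase and the conductor-like model of toluene: the gap (the trifluoromethyl member's barrier less the isopropyl member's) goes from +5.2 kcal/mol to +5.1 kcal/mol and so moves by 0.1 kcal/mol. For the 50 pairs counted in this class, which 59 reactions make up, the sizes of the moves have these medians: 1.9 kcal/mol for a barrier, 0.2 kcal/mol for a gap; for eight of ten gaps the move is 1.0 kcal/mol or less; 34 of the pairs have a gap that is called in the gas phase: in the conductor-like model of toluene the order is kept in 32 of these, turned round in none and too close to call in 2; this pair is one of those counted. As for a further pair of this class, the estimate of the gap in the conductor-like model of toluene is the gap in the gas phase, to within 1.0 kcal/mol in eight cases of ten; a single barrier is another matter: its median move, 1.9 kcal/mol, is at least twice the gap's, 0.2 kcal/mol; how true the continuum model is lies outside these numbers. Here the gap moves by 0.1 kcal/mol, which is within the allowance of 1.0 kcal/mol; and the order stands: the lower barrier is the isopropyl member's in the gas phase and in the conductor-like model of toluene.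

How often such an estimate holds was counted on some computed cases of the class; for further cases it may hold less often.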